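Let me start with what our forecaster had in front of it: the structures, the bonds that change, the level, the medium and the question asked. What it lacked was any number from the calculation, so you stand where it stood when you read the structures with me. Here is the step as drawn: `C[C@H:8]1[O:5][C:9](=O)[CH2:3][CH:2]=[C:4]1c1ccoc1>>C/[CH:8]=[C:4](\c1ccoc1)[CH:2]=[CH2:3].O=[C:9]=[O:5]`. The step drawn here, read from left to right, is a retro-hetero-Diels-Alder loss of carbon dioxide from a 3,6-dihydro-2-pyranone to a diene.

What can you read off? The ring as drawn has six atoms. Going round it you meet C8, O5, C9, C3, C2 and C4. C8 carries a methyl group, C4 carries a furyl group, and C2 and C4 share the double bond of the ring. Two bonds break, C3-C9 and C8-O5. C3-C2 rises to a double bond, C4-C8 rises to a double bond, O5-C9 rises to a double bond, and C2-C4 drops to a single bond. The ring leaves as a diene and carbon dioxide.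

What did the forecaster make of this? The forecaster assumed that a step like this would need heating. It expected the furyl and methyl groups to bring the barrier down from that of the parent ring. How long should the two breaking bonds be at the transition state? The forecaster reasoned that stretching C8-O5 would build positive character at C8. The methyl group and the developing allylic conjugation should support that charge, while the ester oxygen should retain its electron density. A plain carbon-carbon bond such as C3-C9 should stretch less, and C8-O5 should be the longer of the two. And the overall look? The forecaster reasoned that a strong driving force and the stretching of both bonds would place the transition state in the middle of the path.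

Now to the calculation, and to the height of the climb. You need the convention for the energies: barriers are counted from the minimum at the reactant end of the path; unless something else is named they are given in free energy (harmonic, 1 M), in the gas phase, at PBE0-D3(BJ)/def2-TZVP//B3LYP-D3(BJ)/def2-SVP. How much does the method matter here? With the saddle point and the minima on both sides kept as optimised at B3LYP-D3(BJ)/def2-SVP, the barrier in free energy (harmonic, 1 M) above the minimum at the reactant end of the path in the gas phase comes to 35.6 kcal/mol at B3LYP-D3(BJ)/def2-SVP, 32.4 kcal/mol at B3LYP-D3(BJ)/def2-TZVP, 40.4 kcal/mol at PBE0-D3(BJ)/def2-SVP, 39.8 kcal/mol at ωB97X-D/def2-TZVP and 37.8 kcal/mol at PBE0-D3(BJ)/def2-TZVP. The blind forecast of 32.0 kcal/mol for the barrier in free energy (harmonic, 1 M) above the minimum at the reactant end of the path at PBE0-D3(BJ)/def2-TZVP//B3LYP-D3(BJ)/def2-SVP in the gas phase came out 5.8 kcal/mol too low.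

Next comes the geometry of the saddle point. Take the carbon-carbon bond that breaks: the path has a C3-C9 distance of 1.52 Å at the reactant end of the path and then a C3-C9 distance of 1.76 Å at the transition state. The forecast of 2.15 Å for C3-C9 came out 0.39 Å too long. What about the carbon-oxygen bond? Here the path has a C8-O5 distance of 1.44 Å at the reactant end of the path and then a C8-O5 distance of 2.21 Å at the transition state. The forecast of 2.25 Å for C8-O5 came out 0.04 Å too long, which counts as a hit.

You have seen both lengths, so turn to the look of the transition state, where you need one more convention: charges are IAO charges and bond orders are Wiberg bond orders in the IAO basis, at B3LYP-D3(BJ)/def2-SVP. The bond order of C3-C9 at the transition state, 0.62, is larger than that of C8-O5, 0.25. The carbon skeleton of the diene carries C3-C2 with a bond order of 1.30 at the transition state, C4-C8 with a bond order of 1.39 and C2-C4 with a bond order of 1.40. The unit leaving as carbon dioxide has O5-C9 with a bond order of 1.51. Along the path the bonds change in one stage. How far along are the two breaking bonds? C3-C9 stands at 36% of its change in bond order at the transition state, and C8-O5 stands at 72% of its change in bond order. On average the two breaking bonds stand at 54% of their change in bond order. The calculation also gives a synchronicity of 0.66 at the transition state. The blind forecast that the transition state would be central holds: the transition state is central.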